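`O=c1o[c:7](C(F)(F)F)[cH:8][cH:5][cH:3]1.[CH:4]#[CH:6]`

One group separates the two reactions: the alkyne carbon C6 carries a hydrogen in one and a trifluoromethyl group in the other. The hydrogen member runs as `O=c1o[c:7](C(F)(F)F)[cH:8][cH:5][cH:3]1.[CH:4]#[CH:6]>>O=C1O[C@@:7]2(C(F)(F)F)[CH:8]=[CH:5][C@@H:3]1[CH:4]=[CH:6]2`, and the trifluoromethyl member as `O=c1o[c:7](C(F)(F)F)[cH:8][cH:5][cH:3]1.FC(F)(F)[C:6]#[CH:4]>>O=C1O[C@@:7]2(C(F)(F)F)[CH:8]=[CH:5][C@@H:3]1[CH:4]=[C:6]2C(F)(F)F`. The ring molecule `O=c1o[c:7](C(F)(F)F)[cH:8][cH:5][cH:3]1` serves in both, with its own trifluoromethyl group on C7. C3 stands next to the carbonyl carbon, and C7 next to the ring oxygen. Two new bonds form, C3-C4 and C7-C6. The varied group sits directly on a reacting atom, C6. In the trifluoromethyl member, C7-C6 joins two carbons that each carry a trifluoromethyl group.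

What does a group on this carbon do to the barrier? Does the new bond at C6 respond, does the bond at the neighbouring alkyne carbon respond as well, and does the end of the step move? The setting, unless another is named: electronic energy, ωB97M-V/def2-TZVP//B3LYP-D3(BJ)/def2-SVP, the gas phase, with a barrier measured from the separated molecules. For this pair of reactions, from the hydrogen member to the trifluoromethyl member the barrier in electronic energy above the separated molecules at ωB97M-V/def2-TZVP//B3LYP-D3(BJ)/def2-SVP in the gas phase goes up by 1.3 kcal/mol, from 21.7 kcal/mol to 23.0 kcal/mol. Alongside stands a second pair of barriers: the barrier in electronic energy above the separated molecules at B3LYP-D3(BJ)/def2-SVP in the gas phase for the hydrogen member, 17.8 kcal/mol, and that for the trifluoromethyl member, 18.0 kcal/mol, are about the same.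

What do the two saddle points look like? C7-C6 carries the change directly. C7-C6 at the transition state of the hydrogen member, 2.20 Å, is shorter than that bond at the transition state of the trifluoromethyl member, 2.35 Å. The other new bond ends at C4, the neighbour of C6, and C4 carries a hydrogen in both members. C3-C4 at the transition state of the hydrogen member, 2.27 Å, is longer than that bond at the transition state of the trifluoromethyl member, 2.17 Å. Within the hydrogen member, C7-C6 at the transition state of the hydrogen member, 2.20 Å, is shorter than C3-C4, 2.27 Å. Within the trifluoromethyl member, C7-C6 at the transition state of the trifluoromethyl member, 2.35 Å, is longer than C3-C4, 2.17 Å.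

Distances are one measure of progress, and bond orders are another. Bond orders are Wiberg bond orders in the IAO basis, at B3LYP-D3(BJ)/def2-SVP. On this measure, the share of its change in bond order that C3-C4 has made at the transition state of the hydrogen member, 32%, and that at the transition state of the trifluoromethyl member, 35%, are about the same. In the hydrogen member, C7-C6 has covered 34% of the way to its product bond order at the transition state of the hydrogen member, and C3-C4 has covered 32% of the way to its product bond order. At the transition state of the hydrogen member, C7-C6 and C3-C4 are about equally far along. For the other structure, C7-C6 has covered 29% of the way to its product bond order at the transition state of the trifluoromethyl member, and C3-C4 has covered 35% of the way to its product bond order. As for the position on the path, the transition state is early in both members.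

Each step closes in a bridged product. The hydrogen member comes to a reaction energy of -42.3 kcal/mol in electronic energy between the separate, relaxed molecules of the two sides at ωB97M-V/def2-TZVP//B3LYP-D3(BJ)/def2-SVP in the gas phase for the hydrogen member. The trifluoromethyl member comes to a reaction energy of -43.3 kcal/mol in electronic energy between the separate, relaxed molecules of the two sides at ωB97M-V/def2-TZVP//B3LYP-D3(BJ)/def2-SVP in the gas phase for the trifluoromethyl member.

Does the C3-C4 distance at the transition state go along with the barrier here? In this pair the lower barrier in electronic energy above the separated molecules at ωB97M-V/def2-TZVP//B3LYP-D3(BJ)/def2-SVP in the gas phase goes with the longer C3-C4 distance at the transition state.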